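`C[SiH:3](C)[CH2:8]/[CH:2]=[CH:6]/c1ccc(Br)cc1>>C[SiH:3](C)[C@@H:6](c1ccc(Br)cc1)[CH:2]=[CH2:8]`

`CC(C)(C)/[CH:6]=[CH:2]/[CH2:8][SiH:3](C)C>>CC(C)(C)[C@H:6]([SiH:3](C)C)[CH:2]=[CH2:8]`

Taken from left to right as drawn, the one reaction is a 1,3-silyl shift of an allylsilane and so is the other.

One change separates the two structures: the group on C6 is a 4-bromophenyl ring in the 4-bromophenyl member and a tert-butyl group in the tert-butyl member. Everything else I note here goes for both. Left-hand side: one molecule, with a dimethylsilyl group whose silicon, Si3, is bound to the methylene carbon C8. C8 is bound to C2, and C2 is double-bonded to C6, with the double bond drawn trans. Right-hand side: one molecule again, an isomer of the left-hand one, with a vinyl group made of C2 and C8 as its methylene end. What the right-hand side has and the left-hand side lacks: the new bond Si3-C6. What is gone: Si3-C8. In the chain between them, C8-C2 rises to a double bond and C2-C6 drops to a single bond. Now the varied group. It stands directly on C6, an atom whose bonds change, on both sides of the arrow. On the left, it is attached to a carbon of the double bond. On the right, it shares C6 with silicon, a hydrogen and the vinyl group, and C6 is drawn as a stereocentre.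

Reaction energies are ranked with their signs, the more negative being the lower, and not ranked at 1.0 kcal/mol or less apart; for both members the reaction energy is taken between the reactant and the product, each at its lowest located minimum, right-hand side less left-hand side; what is compared throughout is the electronic reaction energy at B3LYP-D3(BJ)/def2-SVP; in the solvent model no structure is relaxed again: reactants and products stand as optimised in the gas phase.

The reaction energies in the gas phase are 5.5 kcal/mol (the 4-bromophenyl member) and 4.2 kcal/mol (the tert-butyl member); the difference comes to 1.3 kcal/mol, and the lower value belongs to the tert-butyl member.

The 4-bromophenyl member has a reaction energy of 5.6 kcal/mol in a conductor-like polarizable continuum model of toluene, the tert-butyl member one of 4.2 kcal/mol; the two differ by 1.4 kcal/mol, with the tert-butyl member the lower.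

The tert-butyl member's reaction energy less the 4-bromophenyl member's equals the energy of an exchange on paper, in which the tert-butyl member's reaction runs forwards and the 4-bromophenyl member's backwards.

From the gas phase to the conductor-like model of toluene, +0.1 kcal/mol is the shift of the 4-bromophenyl member's reaction energy and 0.0 kcal/mol that of the tert-butyl member's; the difference reads -1.3 kcal/mol in the gas phase and -1.4 kcal/mol in the conductor-like model of toluene and so changes by 0.1 kcal/mol.

For 241 pairs from 183 reactions of the class, one reaction energy shifts by 0.1 kcal/mol and a pair's difference by 0.1 kcal/mol (median sizes); in eight pairs out of ten the difference changes by 0.3 kcal/mol at most; of 133 pairs with a lower member in the gas phase, that member is still the lower in the conductor-like model of toluene in 127, the other one in none, and the call is too close in 6; that count includes this pair.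

If the pair is a new one of this class, the difference in the conductor-like model of toluene can be put equal to the one in the gas phase, a rule that is off by 0.3 kcal/mol or less eight times out of ten; of the 133 ranked pairs the ranking survives in 127; single reaction energies are shifted no more than differences in this class: 0.1 kcal/mol against 0.1 kcal/mol in the median; the 0.3 kcal/mol reflects how the differences scatter, not how accurate the continuum model is.

The rule, applied to this pair, misses by 0.1 kcal/mol, within the 0.3 kcal/mol allowed; the ranking is the same both times: the tert-butyl member lies lower in the gas phase and in the conductor-like model of toluene.

How often such an estimate holds was counted on some computed cases of the class; for further cases it may hold less often.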